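`CC(=O)[N-:5]/[N+:4](C)=[N:9]/C(F)F.Br[C:8]#[CH:6]>>CC(=O)[N:5]1[N:4](C)[N:9](C(F)F)[CH:6]=[C:8]1Br`

`CC(=O)[N-:5]/[N+:4](C)=[N:9]/C(F)F.FC(F)[C:8]#[CH:6]>>CC(=O)[N:5]1[N:4](C)[N:9](C(F)F)[CH:6]=[C:8]1C(F)F`

One class holds both reactions shown: taken from left to right as drawn, either one is a 1,3-dipolar cycloaddition of an azimine to an alkyne.

The two reactions differ in one place: C8 carries a bromine atom in the bromo member and a difluoromethyl group in the difluoromethyl member. The left-hand side of each holds two molecules. One is the same in both members: a chain of three nitrogen atoms, N5, N4 and N9, in which N5 bears an acetyl group and a formal negative charge, N4 bears a methyl group and a formal positive charge and is double-bonded to N9, and N9 bears a difluoromethyl group of its own, which is not the varied group. The other is the alkyne, with a triple bond C6-C8, a hydrogen on C6 and the varied group on C8. The right-hand side of each holds one molecule, a five-membered ring of N5, N4, N9, C6 and C8 in which the formal charges are gone. Two bonds form, N9-C6 and N5-C8, and they close this ring. N9-N4 drops to a single bond, and C6-C8 drops to a double bond. None of the connections of the left-hand side is gone. The varied group sits directly on C8, an atom whose bonds change, on both sides: on the left-hand side at one end of the triple bond, on the right-hand side on the ring carbon bonded to N5 and C6.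

One definition serves both members: right-hand side less left-hand side, taken between the separate, relaxed molecules of the two sides; structures are not part of the comparison: reactants and products are those of B3LYP-D3(BJ)/def2-SVP, and so are the harmonic frequencies; lower means further towards the negative; at 1.0 kcal/mol or less apart, two reaction energies are too close to call; the level B3LYP-D3(BJ)/def2-SVP and the gas phase are common to the four reaction energies; in the free energies the temperature is 298.15 K and each molecule is an ideal gas at 1 atm; two molecules end as one in both reactions: translation and rotation are given up for vibration, a loss of entropy that the free energy counts and the electronic energy does not. The reaction energies in electronic energy are -71.1 kcal/mol (the bromo member) and -72.1 kcal/mol (the difluoromethyl member): too close to call, the difference being 1.0 kcal/mol. The bromo member has a reaction energy of -54.9 kcal/mol in free energy, the difluoromethyl member one of -53.7 kcal/mol: the bromo member is lower in reaction energy by 1.2 kcal/mol. Subtracting the bromo member's reaction energy from the difluoromethyl member's gives the energy of a formal exchange: the difluoromethyl member's reaction forwards, the bromo member's backwards. As the kind of energy changes, the bromo member's reaction energy shifts by +16.2 kcal/mol, the difluoromethyl member's by +18.4 kcal/mol; the difference reads -1.0 kcal/mol in electronic energy and +1.2 kcal/mol in free energy and so changes by 2.2 kcal/mol. For 570 counted pairs from 377 reactions of the class, by size, reaction energies shift by 17.1 kcal/mol in the median and differences change by 0.7 kcal/mol; eight in ten differences change by no more than 1.3 kcal/mol; of 447 pairs with a lower member in electronic energy, that member is still the lower in free energy in 418, the other one in 1, and the call is too close in 28; this pair is one of the pairs counted for the class. If a further pair from the class is to be judged, the difference in electronic energy serves as the estimate in free energy, to within 1.3 kcal/mol eight times out of ten; the ranking is kept in 418 of 447 ranked pairs; single reaction energies are shifted at least twice as much, 17.1 kcal/mol against 0.7 kcal/mol in the median; what is measured is the change of the kind of energy, not the error of the harmonic treatment. This pair: a change of 2.2 kcal/mol in the difference, outside the 1.3 kcal/mol that covers eight pairs in ten; the call is too close in electronic energy; in free energy the lower reaction energy belongs to the bromo member.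

How often such an estimate holds was counted on some computed cases of the class; for further cases it may hold less often.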